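`CC[N:8]=[N+:1]=[N-:2].CS(=O)(=O)/[CH:7]=[CH:9]/C`

Bonds to make: N8-C9 and N2-C7. As drawn, no bond is cut outright, but N8-N1 drops to a single bond and C9-C7 drops to a single bond. The whole step as drawn, for later reference: `CC[N:8]=[N+:1]=[N-:2].CS(=O)(=O)/[CH:7]=[CH:9]/C>>CC[N:8]1[N:1]=[N:2][C@H:7](S(C)(=O)=O)[C@H:9]1C`.

As drawn, from left to right, this step is a 1,3-dipolar cycloaddition of an azide to an alkene.

Now a careful read of the drawing. On the left, the azide chain runs N8, N1, N2, with an ethyl group on N8. N1 carries the formal plus charge and N2 the formal minus charge. N8 has two neighbours here: the ethyl carbon and N1. N2 is terminal, and N1 is its one neighbour. In the other partner, C7 and C9 share a double bond, drawn trans. C7 carries the methylsulfonyl group and C9 carries a methyl group. Each of the two carbons also has one hydrogen.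

On the right, N8, N1, N2, C7 and C9 make a five-membered ring. N8 now has three neighbours, with C9 as the new one, and N2 has gained C7. The ethyl group stays on N8, the methylsulfonyl group stays on C7, and the methyl group stays on C9. N1 and N2 share a double bond as drawn, and the formal charges are gone. C7 and C9 are both drawn as stereocentres. So the chain of three nitrogens bridges the two carbons, and the ethyl-bearing nitrogen ends up on the methyl-bearing carbon.

A note to self on conventions: unless something else is named, barriers are counted from the complex of the two partners and given in electronic energy, in the gas phase, at B3LYP-D3(BJ)/def2-SVP. Also, by bond order is meant the Wiberg bond order in the IAO basis, by charge the IAO charge.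

Look at the N8-C9 and N2-C7 contacts: the point at 2% of the stretch of the path in which the bonds change has an electronic energy at B3LYP-D3(BJ)/def2-SVP in the gas phase of 8.6 kcal/mol above the complex of the two partners, with 2.48 Å for N8-C9 (bond order 0.07), 2.67 Å for N2-C7 (0.05).

Where does the transition state lie?

The transition state lies at 43% of the stretch of the path in which the bonds change.

How high is it? The calculation gives a 17.3 kcal/mol barrier at B3LYP-D3(BJ)/def2-SVP in the gas phase, in electronic energy, above the complex of the two partners. Right beside it stands a 20.9 kcal/mol barrier at ωB97M-V/def2-TZVP//B3LYP-D3(BJ)/def2-SVP in the gas phase, in electronic energy, above the complex of the two partners.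

How far have the two forming bonds come at that transition state?

The two forming bonds have made 34% of their change in bond order at the transition state, on average: by that measure (under 40% early, over 60% late) it is early; where it lies on the way, in per cent of the stretch, is another measure.

For the profile as a whole, the path runs in one stage.

Now back to N8-C9 and N2-C7 on the other side of the transition state: the point at 98% of the stretch of the path in which the bonds change has an electronic energy at B3LYP-D3(BJ)/def2-SVP in the gas phase of 15.0 kcal/mol below the complex of the two partners, with 1.54 Å for N8-C9 (bond order 0.91), 1.62 Å for N2-C7 (0.93).

At 98% of that stretch the path is not yet at its end: the energy there lies 8.7 kcal/mol above the minimum at the product end of the path. The whole step has a -23.7 kcal/mol reaction energy at B3LYP-D3(BJ)/def2-SVP in the gas phase, in electronic energy, between the minima at the two ends of the path.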